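Start with the drawing: `CC/[N:1]=[C:7](\C)[CH-:4][N+:8]#[C:3]c1cccc(F)c1>>CC[n:1]1[c:7](C)[cH:4][n:8][c:3]1-c1cccc(F)c1`. N1 carries an ethyl group and is drawn with a double bond to C7, which bears a methyl group. C7 is joined to C4, a carbon with one hydrogen and the formal negative charge. C4 is bonded to N8, which has the formal positive charge and a triple bond to C3. C3 bears a phenyl ring with a fluorine substituent. The two ends of this open chain are N1 and C3, and the product joins them. C3-N1 is the one new bond, and N1, C7, C4, N8 and C3 make up a five-membered ring. Both formal charges are gone in the product.

The step drawn here, read from left to right, is a ring closure of a C-imidoyl nitrile ylide to an imidazole.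

A sceptic stops here, before any figure. The phrase "the barrier" names nothing until someone has said what it counts. Which kind of energy is meant, and counted from which structure? Does the figure belong to one level of theory, or does it survive a change of level on the same geometries? What does a surrounding continuum do to it?

The convention has to come before the figure: what follows is electronic energy at ωB97M-V/def2-TZVP on geometries from B3LYP-D3(BJ)/def2-SVP in the gas phase, with each barrier counted from the reactant at its lowest located minimum, wherever nothing else is named. On that footing the closure has a barrier that comes to 2.0 kcal/mol above the reactant at its lowest located minimum, in electronic energy at ωB97M-V/def2-TZVP//B3LYP-D3(BJ)/def2-SVP in the gas phase.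

Does that figure depend on the level? The structures can stay fixed while the energies are evaluated anew. Keeping the structures of the saddle point and of the minima on both sides as B3LYP-D3(BJ)/def2-SVP gave them, the barrier in electronic energy above the reactant at its lowest located minimum in the gas phase is 1.1 kcal/mol at B3LYP-D3(BJ)/def2-SVP, 1.7 kcal/mol at B3LYP-D3(BJ)/6-31G(d), 1.3 kcal/mol at M06-2X/6-311+G(d,p), 0.8 kcal/mol at M06-2X/def2-TZVP and 2.0 kcal/mol at ωB97M-V/def2-TZVP. Each of these values needs a reference, and the level that produced the structures can serve as one. Taking the alternatives one at a time, set against B3LYP-D3(BJ)/def2-SVP, B3LYP-D3(BJ)/6-31G(d)//B3LYP-D3(BJ)/def2-SVP moves the barrier, counted from the reactant at its lowest located minimum, by 0.6 kcal/mol: the two values count as about the same; both barriers are in electronic energy in the gas phase. Next, set against B3LYP-D3(BJ)/def2-SVP, M06-2X/6-311+G(d,p)//B3LYP-D3(BJ)/def2-SVP moves the barrier, counted from the reactant at its lowest located minimum, by 0.2 kcal/mol: the two values count as about the same; both barriers are in electronic energy in the gas phase. Then, set against B3LYP-D3(BJ)/def2-SVP, M06-2X/def2-TZVP//B3LYP-D3(BJ)/def2-SVP moves the barrier, counted from the reactant at its lowest located minimum, by 0.3 kcal/mol: the two values count as about the same; both barriers are in electronic energy in the gas phase.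

Every barrier so far belongs to one medium. What happens once a continuum surrounds the molecule? Four calculations address that, two for each of two solvents. In the first, the barrier, counted from the reactant at its lowest located minimum, moves by 0.6 kcal/mol on the way from the gas phase into a conductor-like polarizable continuum model of acetonitrile, at B3LYP-D3(BJ)/def2-SVP, in electronic energy: the two values count as about the same. In the second, the barrier, counted from the reactant at its lowest located minimum, moves by 0.7 kcal/mol on the way from the gas phase into the SMD (solvation model based on density) continuum model of acetonitrile, at B3LYP-D3(BJ)/def2-SVP, in electronic energy: the two values count as about the same. Turning to the other solvent, the barrier, counted from the reactant at its lowest located minimum, moves by 0.3 kcal/mol on the way from the gas phase into a conductor-like polarizable continuum model of toluene, at B3LYP-D3(BJ)/def2-SVP, in electronic energy: the two values count as about the same. Lastly, the barrier, counted from the reactant at its lowest located minimum, moves by 0.5 kcal/mol on the way from the gas phase into the SMD (solvation model based on density) continuum model of toluene, at B3LYP-D3(BJ)/def2-SVP, in electronic energy: the two values count as about the same.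

What remains is the destination: where does the closure lead once it is past the saddle point? The step has a -61.3 kcal/mol reaction energy between the minima at the two ends of the path, in electronic energy at B3LYP-D3(BJ)/def2-SVP in the gas phase. The closure has a -67.6 kcal/mol reaction energy between the minima at the two ends of the path, in electronic energy at ωB97M-V/def2-TZVP//B3LYP-D3(BJ)/def2-SVP in the gas phase.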